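Student: When I look at `C#C[C@@H](C)CC#N` turning into `C=C=NC=C=CC`, how do I follow what the atoms do along the way, and how high is the climb?

Tutor: Start with what the drawing of the reactant tells you, `C[C@H:9]([C:1]#[CH:6])[CH2:2][C:5]#[N:8]`. C9 is the stereocentre. It carries a methyl group, a hydrogen, the alkyne carbon C1 and the methylene carbon C2. C1 is triply bonded to C6, which is the terminal carbon and bears one hydrogen. C2 is attached to C5, the carbon of the cyano group, and C5 is triply bonded to N8. Count around: C6, C1, C9, C2, C5, N8. That is a chain of six atoms with a triple bond at each end and the C9-C2 single bond in the middle.

Now the product, `C[CH:9]=[C:1]=[CH:6][N:8]=[C:5]=[CH2:2]`. N8-C6 forms, so the two ends of the chain are joined. C9-C2 breaks, so the chain opens in the middle. The other four bonds shift with them: C1-C6 drops to a double bond, C9-C1 rises to a double bond, C2-C5 rises to a double bond, and C5-N8 drops to a double bond. C1 ends up as the middle carbon of two cumulated double bonds, and C5 does the same between N8 and C2. In the transition state the reacting atoms form a ring of six atoms.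

That leaves the open questions. Where on the path does the transition state lie? How far along is each of the two bonds there? How high is the barrier?

Two conventions come in here. On energies, unless something else is named, an energy here is an electronic energy at B3LYP-D3(BJ)/def2-SVP in the gas phase, and a barrier is counted from the minimum at the reactant end of the path. On the bonds, bond orders are Wiberg bond orders in the IAO basis and charges are IAO charges.

Walk the path from the reactant end and keep your eye on the distance between N8 and C6 and on the bond from C9 to C2. The calculation shows that 3% into the stretch of the path in which the bonds change, the electronic energy at B3LYP-D3(BJ)/def2-SVP in the gas phase stands at 21.3 kcal/mol above the minimum at the reactant end of the path; N8-C6 is 2.42 Å long (bond order 0.05), C9-C2 is 1.65 Å long (0.89).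

Next, look for the top. According to the calculation, the transition state lies at 48% of the stretch of the path in which the bonds change, and judged by how far the bond changes have come, the transition state is central. As for the two bonds there, C9-C2 and N8-C6 are about equally far along at the transition state. For the course of the whole change, the path runs in one stage.

For the height of the top, the calculation gives a barrier of 47.1 kcal/mol in electronic energy above the minimum at the reactant end of the path at B3LYP-D3(BJ)/def2-SVP in the gas phase. With the second method on the same geometry, it gives a barrier of 55.0 kcal/mol in electronic energy above the minimum at the reactant end of the path at ωB97M-V/def2-TZVP//B3LYP-D3(BJ)/def2-SVP in the gas phase.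

Finally, look at the same two bonds on the product side of the top, where the calculation finds that 51% into the stretch of the path in which the bonds change, the electronic energy at B3LYP-D3(BJ)/def2-SVP in the gas phase stands at 46.9 kcal/mol above the minimum at the reactant end of the path; N8-C6 is 1.75 Å long (bond order 0.60), C9-C2 is 2.19 Å long (0.38).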